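In `Fc1cc(F)cc([CH2:7][OH:9])c1`, C7 carries the hydroxyl oxygen O9, the hydrogen H7 and a benzene ring with two fluorine atoms, both meta to C7. In `COC[CH:1]=[O:3]`, C1 is an aldehyde carbon double-bonded to O3, and its neighbour is a methylene that carries a methoxy group.

What do these two molecules do to each other? As drawn, the step is `Fc1cc(F)cc([CH2:7][OH:9])c1.COC[CH:1]=[O:3]>>Fc1cc(F)cc([CH:7]=[O:9])c1.COC[CH2:1][OH:3]`.

As drawn, from left to right, this step is an uncatalysed transfer of two hydrogens from an alcohol to a carbonyl group.

The H7-C7 and O9-H9 bonds break, and H7-C1 and H9-O3 are the new bonds. C7-O9 rises to a double bond, and C1-O3 drops to a single bond.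

How high should the climb be? The forecaster reasoned that a hydride would have to leave a neutral carbon and land on a neutral carbonyl carbon. It reasoned that no metal or base was there to polarise the carbonyl or loosen the carbon-hydrogen bond. It thought the two fluorines would give the departing hydride no help. It expected the ether oxygen to raise the electrophilicity of the carbonyl only mildly.

What about the balance between the two sides? The forecaster reasoned that moving the carbonyl from an aliphatic site to the ring would be favourable through conjugation. It expected the fluorines to weaken that gain a little. It thought the product alcohol would gain a small extra stabilisation from its neighbouring ether oxygen. The forecaster concluded that the step would run downhill.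

The setting, unless another is named: electronic energy, ωB97M-V/def2-TZVP//B3LYP-D3(BJ)/def2-SVP, the gas phase, with a barrier measured from the separated molecules.

How high is the saddle point? The calculation finds a barrier that comes to 24.8 kcal/mol in electronic energy above the separated molecules at ωB97M-V/def2-TZVP//B3LYP-D3(BJ)/def2-SVP in the gas phase.

The blind forecast of 37.0 kcal/mol for the barrier in electronic energy above the separated molecules at ωB97M-V/def2-TZVP//B3LYP-D3(BJ)/def2-SVP in the gas phase was 12.2 kcal/mol too high.

What does the choice of energy do to that barrier? Zero-point energy is the next kind, and with it the step has a barrier that comes to 22.0 kcal/mol in electronic energy with zero-point energy above the separated molecules at ωB97M-V/def2-TZVP//B3LYP-D3(BJ)/def2-SVP in the gas phase. Enthalpy brings a barrier that comes to 21.4 kcal/mol in enthalpy above the separated molecules at ωB97M-V/def2-TZVP//B3LYP-D3(BJ)/def2-SVP in the gas phase. Harmonic free energy comes next, with a barrier that comes to 33.8 kcal/mol in free energy (harmonic, 1 atm) above the separated molecules at ωB97M-V/def2-TZVP//B3LYP-D3(BJ)/def2-SVP in the gas phase. The treatment of low modes brings a barrier that comes to 35.4 kcal/mol in free energy (low modes after Grimme, 1 atm) above the separated molecules at ωB97M-V/def2-TZVP//B3LYP-D3(BJ)/def2-SVP in the gas phase.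

The standard state of a free energy names the reference at which each species is counted: a fixed pressure for a gas, or a fixed concentration for a dissolved species. On the concentration standard state, the harmonic treatment brings a barrier that comes to 31.9 kcal/mol in free energy (harmonic, 1 M) above the separated molecules at ωB97M-V/def2-TZVP//B3LYP-D3(BJ)/def2-SVP in the gas phase. The low-mode treatment on that standard state brings a barrier that comes to 33.6 kcal/mol in free energy (low modes after Grimme, 1 M) above the separated molecules at ωB97M-V/def2-TZVP//B3LYP-D3(BJ)/def2-SVP in the gas phase.

Where does the step lead? The path ends with a reaction energy that comes to -5.2 kcal/mol in electronic energy between the minima at the two ends of the path at B3LYP-D3(BJ)/def2-SVP in the gas phase. The same path shows a reaction energy that comes to -2.7 kcal/mol in electronic energy between the minima at the two ends of the path at ωB97M-V/def2-TZVP//B3LYP-D3(BJ)/def2-SVP in the gas phase. The separated molecules show a reaction energy that comes to -5.7 kcal/mol in electronic energy between the separate, relaxed molecules of the two sides at ωB97M-V/def2-TZVP//B3LYP-D3(BJ)/def2-SVP in the gas phase.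

The blind forecast of -4.0 kcal/mol for the reaction energy in electronic energy between the separate, relaxed molecules of the two sides at ωB97M-V/def2-TZVP//B3LYP-D3(BJ)/def2-SVP in the gas phase was 1.7 kcal/mol too high, which counts as a hit.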